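In the drawn reaction `COC[N:9]=[N+:6]=[N-:7].C[C:8](C)=[CH:2]C1CC1>>COC[N:9]1[N:6]=[N:7][C@H:2](C2CC2)[C:8]1(C)C`, a methoxymethyl group sits on N9, two methyl groups sit on C8, and a cyclopropyl ring and one hydrogen sit on C2. N9 is the substituted end of the azide chain, N6 is its central atom, and N7 is its bare terminal atom. As drawn, from left to right, this step is a 1,3-dipolar cycloaddition of an azide to an alkene. Partner A is `COC[N:9]=[N+:6]=[N-:7]`, which bears N6, N7 and N9, and partner B is `C[C:8](C)=[CH:2]C1CC1`, which bears C2 and C8. Two bonds form, N9-C8 and N7-C2. N9-N6 and C8-C2 each drop to a single bond. The product is a five-membered ring that holds all three nitrogen atoms of the azide chain and both carbon atoms of the former double bond.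

What would one anticipate from these structures alone? The forecaster reasoned that an alkyl azide would be a weak acceptor and an unactivated alkene a sluggish partner, and it inferred the barrier from that pairing. The forecaster expected the filled orbital of the alkene to donate into the empty orbital of the azide. It reasoned that these orbitals should have their largest coefficients at C2 and N7, so that N7-C2 would be the more developed bond at the transition state. The forecaster thought that the two methyl groups on C8 and the methoxymethyl group on N9 would keep N9-C8 the longer contact.

The geometry of the saddle point comes next. The optimised structure has lengths of 2.22 Å for N9-C8 and 2.16 Å for N7-C2 at the transition state. Concerning the contact at the dimethyl-bearing carbon, the forecast of 2.42 Å for N9-C8 came out 0.20 Å too long. The forecast of 2.10 Å for N7-C2 came out 0.06 Å too short, which counts as a hit.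

From here on, the charges are IAO charges and the bond orders are of Wiberg's kind, in the IAO basis, at B3LYP-D3(BJ)/def2-SVP. How far has each forming bond come? N9-C8 stands at 29% of its change in bond order at the transition state, and N7-C2 stands at 36% of its change in bond order. The blind forecast that N7-C2 would be further along than N9-C8 at the transition state has the numbers leaning in its favour: they put N7-C2 ahead, though not by enough on every measure for a firm call. The two forming bonds have made 32% of their change in bond order on average at the transition state, with a synchronicity of 0.89 at the transition state. Of the bonds present in the reactants, the calculation shows a bond order of 1.48 for C8-C2 at the transition state and a bond order of 1.40 for N9-N6. The transition state is early. Along the path the bonds change in one stage.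

How high is the climb to this structure? Energies are given in electronic energy at ωB97M-V/def2-TZVP//B3LYP-D3(BJ)/def2-SVP in the gas phase and a barrier is counted from the complex of the two partners, unless something else is named. The calculation arrives at a barrier that comes to 25.3 kcal/mol above the complex of the two partners, in electronic energy at ωB97M-V/def2-TZVP//B3LYP-D3(BJ)/def2-SVP in the gas phase. The blind forecast of 23.0 kcal/mol for the barrier in electronic energy above the complex of the two partners at ωB97M-V/def2-TZVP//B3LYP-D3(BJ)/def2-SVP in the gas phase came out 2.3 kcal/mol too low.

What does it cost to bend each partner into shape? The 23.9 kcal/mol of electronic energy to distort partner A, the 9.1 kcal/mol of electronic energy to distort partner B and the electronic interaction energy of -18.6 kcal/mol between them add up to the barrier of 14.4 kcal/mol in electronic energy above the separated molecules at B3LYP-D3(BJ)/def2-SVP in the gas phase.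

Where does the step end? Beyond the saddle point lies the closed ring, with a reaction energy that comes to -28.9 kcal/mol between the minima at the two ends of the path, in electronic energy at ωB97M-V/def2-TZVP//B3LYP-D3(BJ)/def2-SVP in the gas phase.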